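`COC[S@@:9](=O)[O:6][C:1](C)(C)[C:7]#[CH:5]`

The bonds I must deal with are C5-S9 and C1-O6: `COC[S@@:9](=O)[O:6][C:1](C)(C)[C:7]#[CH:5]>>COC[S@:9](=O)([CH:5]=[C:7]=[C:1](C)C)=[O:6]`. I read the drawing. O6 links S9 to C1. C1 bears two methyl groups and C7, and C7 is triple-bonded to the terminal C5. S9 also bears a methoxymethyl group and a second oxygen. C5-S9 forms. C1-O6 breaks. C7-C1 rises to a double bond. O6-S9 rises to a double bond. C5-C7 is drawn triple on one side and double on the other. S9, O6, C1, C7 and C5 make a ring of five atoms at the transition state. The step drawn here, read from left to right, is a [2,3] rearrangement of a propargyl sulfinate to an allenyl sulfone.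

How high is the barrier? And which number do I call the barrier: which kind of energy, which level, which medium? I fix my starting convention now. The setting, unless another is named: electronic energy, ωB97M-V/def2-TZVP//B3LYP-D3(BJ)/def2-SVP, the gas phase; a barrier is measured from the reactant at its lowest located minimum. The step costs a 30.5 kcal/mol barrier in electronic energy above the reactant at its lowest located minimum at ωB97M-V/def2-TZVP//B3LYP-D3(BJ)/def2-SVP in the gas phase.

I walk through the kinds of energy, one at a time. With zero-point energy, I write down a 29.3 kcal/mol barrier in electronic energy with zero-point energy above the reactant at its lowest located minimum at ωB97M-V/def2-TZVP//B3LYP-D3(BJ)/def2-SVP in the gas phase. Enthalpy comes next, and the calculation has a 29.1 kcal/mol barrier in enthalpy above the reactant at its lowest located minimum at ωB97M-V/def2-TZVP//B3LYP-D3(BJ)/def2-SVP in the gas phase. Then I take free energy and note a 29.9 kcal/mol barrier in free energy (harmonic, 1 atm) above the reactant at its lowest located minimum at ωB97M-V/def2-TZVP//B3LYP-D3(BJ)/def2-SVP in the gas phase. The low modes get their own treatment, which brings a 29.6 kcal/mol barrier in free energy (low modes after Grimme, 1 atm) above the reactant at its lowest located minimum at ωB97M-V/def2-TZVP//B3LYP-D3(BJ)/def2-SVP in the gas phase.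

The standard state of a free energy for dissolved species is the fixed concentration at which every species is taken to stand, in place of the fixed pressure used for a gas. I switch to it and record a 29.9 kcal/mol barrier in free energy (harmonic, 1 M) above the reactant at its lowest located minimum at ωB97M-V/def2-TZVP//B3LYP-D3(BJ)/def2-SVP in the gas phase. With the low modes treated as well, I record a 29.6 kcal/mol barrier in free energy (low modes after Grimme, 1 M) above the reactant at its lowest located minimum at ωB97M-V/def2-TZVP//B3LYP-D3(BJ)/def2-SVP in the gas phase.

I repeat the walk on the geometry's own level. The barrier, counted from the reactant at its lowest located minimum, falls by 1.2 kcal/mol when electronic energy with zero-point energy takes the place of electronic energy at B3LYP-D3(BJ)/def2-SVP in the gas phase. Next, the barrier, counted from the reactant at its lowest located minimum, falls by 1.4 kcal/mol when enthalpy takes the place of electronic energy at B3LYP-D3(BJ)/def2-SVP in the gas phase. For free energy, the barrier, counted from the reactant at its lowest located minimum, moves by 0.6 kcal/mol, which counts as about the same, when free energy (harmonic, 1 atm) takes the place of electronic energy at B3LYP-D3(BJ)/def2-SVP in the gas phase. With the low modes, the barrier, counted from the reactant at its lowest located minimum, moves by 0.9 kcal/mol, which counts as about the same, when free energy (low modes after Grimme, 1 atm) takes the place of electronic energy at B3LYP-D3(BJ)/def2-SVP in the gas phase.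

Now I hold the geometries still and swap the level. One set of structures, the saddle point and the minima on both sides as optimised at B3LYP-D3(BJ)/def2-SVP, gives a barrier in electronic energy above the reactant at its lowest located minimum in the gas phase of 29.3 kcal/mol at B3LYP-D3(BJ)/def2-SVP, 35.9 kcal/mol at M06-2X/6-31G(d), 32.1 kcal/mol at M06-2X/def2-TZVP, 32.9 kcal/mol at ωB97X-D/6-311+G(d,p) and 30.5 kcal/mol at ωB97M-V/def2-TZVP. I take each shift in turn. Set against B3LYP-D3(BJ)/def2-SVP, M06-2X/6-31G(d)//B3LYP-D3(BJ)/def2-SVP raises the barrier, counted from the reactant at its lowest located minimum, by 6.6 kcal/mol, both in electronic energy in the gas phase. Then, set against B3LYP-D3(BJ)/def2-SVP, M06-2X/def2-TZVP//B3LYP-D3(BJ)/def2-SVP raises the barrier, counted from the reactant at its lowest located minimum, by 2.8 kcal/mol, both in electronic energy in the gas phase. Last, set against B3LYP-D3(BJ)/def2-SVP, ωB97X-D/6-311+G(d,p)//B3LYP-D3(BJ)/def2-SVP raises the barrier, counted from the reactant at its lowest located minimum, by 3.6 kcal/mol, both in electronic energy in the gas phase.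

I turn to the continuum media, one at a time. Going from the gas phase to a conductor-like polarizable continuum model of acetonitrile at B3LYP-D3(BJ)/def2-SVP, in electronic energy, lowers the barrier, counted from the reactant at its lowest located minimum, by 1.8 kcal/mol. With the second model of that solvent, going from the gas phase to the SMD (solvation model based on density) continuum model of acetonitrile at B3LYP-D3(BJ)/def2-SVP, in electronic energy, lowers the barrier, counted from the reactant at its lowest located minimum, by 1.7 kcal/mol. Then, going from the gas phase to a conductor-like polarizable continuum model of toluene at B3LYP-D3(BJ)/def2-SVP, in electronic energy, moves the barrier, counted from the reactant at its lowest located minimum, by 0.9 kcal/mol, which counts as about the same. With its partner model, going from the gas phase to the SMD (solvation model based on density) continuum model of toluene at B3LYP-D3(BJ)/def2-SVP, in electronic energy, moves the barrier, counted from the reactant at its lowest located minimum, by 1.0 kcal/mol, which counts as about the same.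

Where does the step lead? The path ends with a reaction energy of -2.3 kcal/mol in electronic energy between the minima at the two ends of the path at B3LYP-D3(BJ)/def2-SVP in the gas phase. The step has a reaction energy of -13.9 kcal/mol in electronic energy between the minima at the two ends of the path at ωB97M-V/def2-TZVP//B3LYP-D3(BJ)/def2-SVP in the gas phase.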